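A: In `N1(CCC(CC1)N(C)C)C(=O)Cn1c2cc(C(=O)O)ccc2c(C2CCCCC2)c1[C:4]#[CH:1].c1c(F)ccc(C[N:9]=[N+:3]=[N-:6])c1>>O=C(N1CCC(CC1)N(C)C)Cn1c2cc(C(O)=O)ccc2c(c1-[c:4]1[n:6][n:3][n:9]([cH:1]1)Cc1ccc(cc1)F)C1CCCCC1` the bonds to make are C1-N9 and C4-N6, and nothing is drawn as breaking outright.

B: And the bonds that remain on both sides?

A: C1-C4 is drawn as a triple bond in the substrate. N9-N3 and N3-N6 are the drawn double bonds of the fluorobenzyl azide, with a formal plus charge on N3 and a formal minus charge on N6.

B: Name the step.

A: As drawn, the step is a cycloaddition of an azide to a terminal alkyne that gives the 1,4-triazole.

B: What sits on the reacting atoms?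

A: Besides C4, C1 carries only a hydrogen. C4 is bonded to a ring carbon of the substrate's fused ring system, and that carbon's neighbours are the ring nitrogen and the carbon bearing the cyclohexyl group. The ring nitrogen bears a methylene joined to the amide carbonyl of a piperidine with a dimethylamino group. The carboxylic acid stands on the fused benzene ring. N9 carries the fluorobenzyl methylene, and N6 is the bare terminal nitrogen.

B: Which nitrogen meets which carbon?

A: The drawn product says it: C1 is bonded to N9, and C4 to N6. N3 stands between N9 and N6, and the new ring also holds C1-C4.

B: Do the new bonds have equal lengths at the saddle point, or is one of them shorter?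

A: C4-N6 at the transition state, 2.22 Å, is longer than C1-N9, 2.08 Å. The closed ring shows a C1-N9 distance of 1.34 Å at the end of the path and C4-N6 at 1.36 Å at the path's product end.

B: What do the bond orders say at the saddle point?

A: Here GFN2-xTB supplied charges and Wiberg bond orders. The new bonds show a bond order of 0.29 for C1-N9 at the transition state and a bond order of 0.23 for C4-N6.

B: And the bonds of the alkyne and the azide?

A: The alkyne part has a bond order of 2.52 for C1-C4. The azide part has a bond order of 1.46 for N9-N3 and a bond order of 2.10 for N3-N6.

B: How high is the step?

A: Behind both energies and geometries stands the neural network potential OrbMol v2. The potential aims to copy ωB97M-V/def2-TZVPD. Geometries and energies both include a correction from a small network trained on related steps at the potential's target DFT level. As a convention, the scale is gas-phase electronic energy, from the isolated molecules. The step carries a 12.9 kcal/mol barrier. The barrier rests on one initial conformer.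

B: And where do the two sides stand against each other?

A: The computation finds an energy of reaction of -80.9 kcal/mol between the separated, relaxed molecules of the two sides.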